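The forecaster could see the two structures and the bonds that change, and it could see no energy, no length and no bond order. The reaction as drawn is `[H]/[N:9]=[C:8](C)/[C:4](N)=[CH:6]\C[CH3:7]>>C/[C:8]([NH2:9])=[C:4](\N)[CH:6]1C[CH2:7]1`. C6 carries a methylene group, and C7 is the methyl carbon beyond it, holding H7. N9 is the nitrogen double-bonded to C8, C8 also bears a methyl group, and C4 bears an amino group. H7 passes from C7 to N9 while C7 closes onto C6, so a three-membered ring forms from C6, the methylene carbon and C7. Two bonds form, C6-C7 and N9-H7, and one breaks, C7-H7. C8-N9 drops to a single bond, C4-C8 rises to a double bond and C6-C4 drops to a single bond. The atoms C6, C4, C8, N9, H7 and C7 form a ring of six atoms at the transition state.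

What has to be weighed to estimate the barrier? The forecaster reasoned that C7-H7 was an unactivated primary bond with nothing nearby to weaken it. The forecaster argued that closing the three-membered ring would cost energy. The forecaster thought N9 a good acceptor of the hydrogen, with help from the amino group on C4 and the methyl group on C8. It expected the product to offer no real thermodynamic pull. The forecaster inferred one figure for the barrier from these points. And what of the geometry at the top? The forecaster pictured H7 roughly midway between C7 and N9. It reasoned that C6-C7 would still be long at that point. The forecaster concluded that the transition state would be central with the reaction close to thermoneutral.

Each of these claims needs its number. For the energies, unless something else is named, an energy here is an electronic energy at ωB97M-V/def2-TZVP on geometries from B3LYP-D3(BJ)/def2-SVP in the gas phase, and a barrier is counted from the minimum at the reactant end of the path. How do the two ends of the path compare? The computed profile has a reaction energy of 14.7 kcal/mol in electronic energy between the minima at the two ends of the path at ωB97M-V/def2-TZVP//B3LYP-D3(BJ)/def2-SVP in the gas phase. At this level, the reaction runs further uphill between these minima than the forecaster's guess of close to thermoneutral. And how high is the climb between them? It comes out as a 61.6 kcal/mol barrier in electronic energy above the minimum at the reactant end of the path at ωB97M-V/def2-TZVP//B3LYP-D3(BJ)/def2-SVP in the gas phase. The blind forecast of 50.0 kcal/mol for the barrier in electronic energy above the minimum at the reactant end of the path at ωB97M-V/def2-TZVP//B3LYP-D3(BJ)/def2-SVP in the gas phase was 11.6 kcal/mol too low.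

Where does the hydrogen stand at the top? For the bond that breaks, the optimised structures have C7-H7 at 1.10 Å at the reactant end of the path and C7-H7 at 1.65 Å at the transition state. The forecast of 1.35 Å for C7-H7 was 0.30 Å too short. On the receiving side, the calculation places N9-H7 at 1.01 Å at the product end of the path beside N9-H7 at 1.12 Å at the transition state. For the bond that closes the ring, the path has C6-C7 at 1.52 Å at the product end of the path and C6-C7 at 2.20 Å at the transition state. The forecast of 2.20 Å for C6-C7 was exactly right, which counts as a hit.

Lengths alone leave open how the electrons have moved. For that, the bond orders are of Wiberg's kind, in the IAO basis and the charges are IAO charges, at B3LYP-D3(BJ)/def2-SVP. On the migrating hydrogen the calculation has a charge of 0.14 e on H7 at the reactant end of the path and a charge of 0.22 e on H7 at the transition state. On the carbon that gives it up stand a charge of -0.37 e on C7 at the reactant end of the path and a charge of -0.46 e on C7 at the transition state. How far has each bond come? The three bonds that form or break appear as C6-C7 with a bond order of 0.35, N9-H7 with a bond order of 0.66 and C7-H7 with a bond order of 0.25. Along the chain from N9 to C6 stand C8-N9 with a bond order of 1.36, C4-C8 with a bond order of 1.32 and C6-C4 with a bond order of 1.43. Is there any intermediate on the way? In the calculation, the path runs in one stage. Which bonds keep company? Here along the path C7-H7 and N9-H7 change together, and along the path C6-C7 lags behind N9-H7. C6-C7 has covered 36% of the way to its product bond order at the transition state. N9-H7 has covered 72% of the way to its product bond order. C7-H7 has covered 75% of the way to its product bond order. On average the three forming and breaking bonds stand at 61% of their change in bond order. The blind forecast that the transition state would be central does not hold: this is a late transition state.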